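How far does the barrier of this hydrogen shift change between two kinds of calculation, and what should I allow for on a next step of its kind?

Start from what stands on the reacting atoms: in `C[C@@H]1[N:9](C)[C@@H:6]1C#N>>C[C@@H]1[NH+:9](C)[C-:6]1C#N`, C6 carries a cyano group and a hydrogen, H6, and N9 carries a methyl group. This step is classed by the bonds that change in it: a hydrogen-nitrogen bond forms and a carbon-hydrogen bond breaks; the other members are steps that start from one molecule, taken from two public data sets and computed anew, that share this pattern. The class takes in which changing bonds share an atom and leaves out all else in a structure; in size the members go up to 9 non-hydrogen atoms.

The reactant is an aziridine, a three-membered ring of one nitrogen and two carbons, with N9 as its nitrogen. C6 is one ring carbon, bonded directly to N9. The other ring carbon carries no label; it holds a second methyl group and one hydrogen, and it is bonded to both N9 and C6. The molecule is neutral as drawn, with no formal charge on any atom. The reacting atoms are neighbours, and the atom that changes partner is H6. In this step C6-H6 breaks and N9-H6 forms, with H6 passing from the ring carbon to the ring nitrogen. New in the product `C[C@H]1[C-:6](C#N)[NH+:9]1C` is the N9-H6 bond. N9 now bears the former H6 and a formal positive charge, and C6, left with its cyano group and no hydrogen, bears a formal negative charge.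

Electronic energies in the gas phase, barriers from the minimum at the reactant end of the path; both levels on geometries from B3LYP-D3(BJ)/def2-SVP. 76.1 kcal/mol at M06-2X/def2-TZVP, 73.6 kcal/mol at ωB97M-V/def2-TZVP: this step's barrier moves by -2.5 kcal/mol between the two. Of its class 223 steps are computed alike: for them that move has a median of -1.2 kcal/mol, and eight of ten lie between -2.5 kcal/mol and 0.0 kcal/mol: this step lies at the lower edge of that span. A median move of -1.2 kcal/mol is less than the scatter around it: the allowance counts for more than the median; for a next step computed alike expect the barrier at ωB97M-V/def2-TZVP within 1.3 kcal/mol of its barrier at M06-2X/def2-TZVP plus the class's median: in the class itself that held for eight of ten or more of the steps. Two distances for this step: 2.5 kcal/mol between its barriers at M06-2X/def2-TZVP and at ωB97M-V/def2-TZVP as they stand, 1.3 kcal/mol once the median is added (74.9 kcal/mol): the latter is within the allowance. This step belongs to the 223 steps counted.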